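`O=[C:9]=[C:4](F)F.CC(C)OC[C:5]#[CH:8]`

Let's start with what has to be made and broken. You have two bonds to make, C4-C5 and C9-C8, and no bond breaks outright. Look also at C4-C9, which drops to a single bond, and at C8-C5, a triple bond on the left of the arrow that stands as a double bond on the right. Write the reaction down and keep the labels in view: `O=[C:9]=[C:4](F)F.CC(C)OC[C:5]#[CH:8]>>CC(C)OC[C:5]1=[CH:8][C:9](=O)[C:4]1(F)F`. The step drawn here, read from left to right, is a [2+2] cycloaddition of a ketene with an alkyne to a cyclobutenone.

Now read the molecules atom by atom, as you would at the board. Take the left-hand molecule, `O=[C:9]=[C:4](F)F`. C9 is its central carbon: it carries the oxygen through a double bond and is joined to C4 through another. C4 carries the two fluorines. Now the right-hand molecule, `[CH:8]#[C:5]COC(C)C`. C8 is the terminal carbon of the triple bond and carries one hydrogen. C5 is the inner carbon, and it carries a methylene group that leads through an ether oxygen to an isopropyl group. So the new bonds link the fluorine-bearing C4 to the substituted C5, and the oxygen-bearing C9 to the terminal C8.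

The product, `CC(C)OC[C:5]1=[CH:8][C:9](=O)[C:4]1(F)F`, holds a four-membered ring. Go around that ring and you pass C4, C5, C8 and C9. The oxygen stays on C9, the fluorines stay on C4, and the side chain stays on C5.

The drawing leaves open what the path does between these two ends. You need two conventions for the numbers. Unless something else is named, an energy here is an electronic energy at B3LYP-D3(BJ)/def2-SVP in the gas phase and a barrier is counted from the complex of the two partners. Charges are IAO charges and bond orders are Wiberg bond orders in the IAO basis.

Where does the transition state lie? The transition state is reached at 18% of the stretch of the path in which the bonds change. Look at C4-C5 and C9-C8 at that place: the point at 18% of the stretch of the path in which the bonds change has an electronic energy at B3LYP-D3(BJ)/def2-SVP in the gas phase of 6.8 kcal/mol above the complex of the two partners, with 2.82 Å for C4-C5 (bond order 0.07), 1.96 Å for C9-C8 (0.36). How high is the climb? The calculation places a barrier that comes to 6.8 kcal/mol in electronic energy above the complex of the two partners at B3LYP-D3(BJ)/def2-SVP in the gas phase right beside a barrier that comes to 9.5 kcal/mol in electronic energy above the complex of the two partners at ωB97M-V/def2-TZVP//B3LYP-D3(BJ)/def2-SVP in the gas phase. How far have the bond changes come at that transition state? Judged by how far the bond changes have come at the transition state, 21% on average (under 40% early, over 60% late), the transition state is early; the per cent of the stretch says where it lies on the way, which is another measure.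

Do C4-C5 and C9-C8 change together, or one after the other? Along the path C4-C5 lags behind C9-C8. In the calculation, C9-C8 reaches half of its change at 23% of the stretch of the path in which the bonds change, and C4-C5 reaches half of its change at 64% of that stretch. The path runs in two stages through a single transition state, with no minimum between them.

Turn to C4-C5 and C9-C8 again: the point at 51% of the stretch of the path in which the bonds change has an electronic energy at B3LYP-D3(BJ)/def2-SVP in the gas phase of 0.2 kcal/mol above the complex of the two partners, with 2.46 Å for C4-C5 (bond order 0.34), 1.55 Å for C9-C8 (0.82). The path goes on beyond the point at 51% of that stretch: the energy there is still 68.0 kcal/mol above the minimum at the product end of the path. The calculation gives a reaction energy of -67.8 kcal/mol in electronic energy between the minima at the two ends of the path at B3LYP-D3(BJ)/def2-SVP in the gas phase.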